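`CC/[C:1](C)=[S+:2]/[O-:8].FC(F)(F)[C:7]#[CH:6]`

As drawn, both reactions join the same three-atom unit `CC/[C:1](C)=[S+:2]/[O-:8]` to a terminal alkyne. C1 of that unit carries a methyl and an ethyl group and is double-bonded to S2, which bears O8. On the alkyne, C6 carries hydrogen, and C7 carries the one group that varies: trifluoromethyl in `[CH:6]#[C:7]C(F)(F)F`, oxazol-2-yl in `[CH:6]#[C:7]c1ncco1`. Two bonds form, C1-C6 and O8-C7, while C1-S2 drops to a single bond and C6-C7 to a double bond, and the product is a five-membered ring holding C1, S2, O8, C7 and C6. The varied group thus stands directly on an atom that gains a bond, and it stays outside the new ring.

From these structures the forecaster reasoned that both reactions would be controlled by how well the alkyne accepts electron density. It expected the three fluorines to exert a strong inductive pull directly on C7. The oxazol-2-yl ring was thought to withdraw through conjugation as well. The forecaster judged that such conjugation would be weaker than the pull of the fluorines. It also expected the oxazolyl alkyne to give up part of its ground-state conjugation as C7 rehybridized. The forecaster concluded that the trifluoromethyl member would have the lower barrier. It guessed a size for the gap as well.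

The level is ωB97M-V/def2-TZVP//B3LYP-D3(BJ)/def2-SVP in the gas phase and the energies are given in electronic energy, unless something else is named; a barrier is counted from the separated molecules. For the direction of the effect, the blind forecast that the trifluoromethyl member would have the lower barrier holds: the barrier in electronic energy above the separated molecules at ωB97M-V/def2-TZVP//B3LYP-D3(BJ)/def2-SVP in the gas phase for the trifluoromethyl member, 21.5 kcal/mol, is lower than that for the oxazol-2-yl member, 23.2 kcal/mol. The blind forecast of 1.5 kcal/mol for the gap by which the trifluoromethyl member would lie below the other, both barriers taken in electronic energy above the separated molecules at ωB97M-V/def2-TZVP//B3LYP-D3(BJ)/def2-SVP in the gas phase, came out 0.2 kcal/mol too small, which counts as a hit. In the calculation, the barrier in electronic energy above the separated molecules at ωB97M-V/def2-TZVP//B3LYP-D3(BJ)/def2-SVP in the gas phase of the oxazol-2-yl member lies 1.7 kcal/mol above that of the trifluoromethyl member. Beside this stands a second pair of barriers: the barrier in electronic energy above the separated molecules at B3LYP-D3(BJ)/def2-SVP in the gas phase for the trifluoromethyl member, 12.1 kcal/mol, and that for the oxazol-2-yl member, 12.2 kcal/mol, are about the same.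

For the two transition states, bond orders are Wiberg bond orders in the IAO basis and charges are IAO charges, at B3LYP-D3(BJ)/def2-SVP. The transition state is early in both members. The varied group stands on C7. The bond to ask about next is O8-C7. Here the share of its change in bond order that O8-C7 has made at the transition state of the trifluoromethyl member, 27%, is larger than that at the transition state of the oxazol-2-yl member, 16%. The partner bond joins C1 to C6, the alkyne carbon that carries hydrogen. There, the share of its change in bond order that C1-C6 has made at the transition state of the trifluoromethyl member, 32%, is smaller than that at the transition state of the oxazol-2-yl member, 43%. C1-C6 is further along than O8-C7 at the transition state of the oxazol-2-yl member.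

The charges on the reacting carbons come next, beginning at the substituted one. At C7, the charge on C7 at the transition state of the oxazol-2-yl member, 0.01 e, is more positive than that at the transition state of the trifluoromethyl member, -0.02 e. At its neighbour C6, the charge on C6 at the transition state of the oxazol-2-yl member, -0.19 e, is more positive than that at the transition state of the trifluoromethyl member, -0.22 e. At C1, the charge on C1 at the transition state of the trifluoromethyl member, -0.09 e, and that at the transition state of the oxazol-2-yl member, -0.09 e, are about the same. The step ends in the five-membered ring, and there the reaction energy in electronic energy between the separate, relaxed molecules of the two sides at ωB97M-V/def2-TZVP//B3LYP-D3(BJ)/def2-SVP in the gas phase for the trifluoromethyl member, -53.2 kcal/mol, is lower than that for the oxazol-2-yl member, -51.2 kcal/mol.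

One reacting atom remains, the oxygen that closes onto C7. At O8, the charge on O8 at the transition state of the oxazol-2-yl member, -0.74 e, is more negative than that at the transition state of the trifluoromethyl member, -0.69 e. How does the charge on O8 at the transition state go with the barrier in this pair?

In this pair the lower barrier in electronic energy above the separated molecules at ωB97M-V/def2-TZVP//B3LYP-D3(BJ)/def2-SVP in the gas phase goes with the less negative charge on O8 at the transition state.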